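How high is the barrier this molecule must climb when its two central rings swing past each other? Turn to the drawing: `c1(/C=N/c2nc(-c3[nH]c4ccccc4n3)[cH:9][c:3]([c:1]2[C:6]#N)-[c:7]2[c:4]([Cl:10])ccc[cH:8]2)ccccc1`. The moving part is C3-C7, the bond that joins the central pyridine ring to the chlorinated phenyl ring. The step is the passage of two linked aromatic rings through one plane. What sits beside that bond? Around C3-C7, C1 bears a cyano group, C9 bears a hydrogen, C4 bears a chlorine and C8 bears a hydrogen. Now read the rest of the pyridine ring: the carbon bonded to C1 holds an imine nitrogen, whose carbon carries a phenyl ring, and the carbon bonded to C9 holds a benzimidazole. Which atoms have to meet? Going through the plane brings C1 past C8 and C9 past C4. Only this passage was computed, not the one that brings C1 past C4. Where do the figures come from? A neural network potential named OrbMol v2 produced the energies and coordinates. First, though, follow a forecaster who had only the drawing and the motion.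

The forecaster began from the flanks, noting that each ring carried one substituted side and one open side. It reasoned that the chlorine and the cyano group held the rings well out of line at the start, with too little conjugation to offset the crowding, though short of a full right angle. In the flat form it saw the cyano group sliding past one hydrogen and the chlorine past another, with no two heavy groups colliding, and it took the chlorine contact as the larger cost. It added that the benzimidazole limited how far H9 could bend away, and that the imine kept the cyano group from leaning aside. Against this it counted a stretch of the central bond, splaying angles and regained conjugation, and it pictured the rings buckling a little at the top. It committed to a moderate barrier.

Now set that reasoning beside the calculation, and take the energy first. Barriers count from the starting form, in gas-phase electronic energy. The passage takes a climb of 13.5 kcal/mol to the saddle point. The path was traced from one starting conformer. On the barrier the forecaster said 10.8 kcal/mol, which is 2.7 kcal/mol too low. The potential stands in for ωB97M-V with def2-TZVPD. Where does the end lie? The end lies at 0.1 kcal/mol against the start, which counts as level.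

Next comes the geometry, read at the same three points. How do the ring planes move? At the saddle point the angle between the two ring planes comes to 0°; it is about 65° at the start and about 60° at the end. The guess for the twist at the start, 61°, lay about 4° too narrow. Then look at the two passing contacts, one on each flank. Where C1 passes C8, C6···H8 closes to 2.05 Å at the saddle point. Where C9 passes C4, the nearest approach is H9···Cl10 at 2.22 Å. How does the central bond respond? C3-C7 runs from 1.48 Å through 1.51 Å in the transition state to 1.48 Å. And the angle on the hydrogen side of the pyridine ring? The angle C9-C3-C7 keeps the value 121° from start to end. Finally, what does the torsion read at the top of the climb? The torsion angle C1-C3-C7-C4 is 180° at the saddle point.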